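A: The step as drawn: `C(c1ccccc1)#CC(=O)N(C[CH:9]=[CH2:3])c1c(C(N)=O)cc(c[c:4]1)Cl>>O=C(c1cc(c[c:4]2c1N(C(=O)C#Cc1ccccc1)C[C@@H:9]2[CH2:3])Cl)N`. C4 is a ring carbon with an open valence. One neighbour bears a hydrogen; the other bears the nitrogen, and the amide group sits on the next ring carbon beyond it. The chlorine is meta to C4.

B: And on the nitrogen?

A: The allyl group, and an acyl group with a carbon-carbon triple bond that bears a phenyl group. In the allyl group, C9 is the inner alkene carbon, bonded to the methylene on nitrogen, and C3 is the outer methylene.

B: Which bonds change?

A: C9-C4 forms, and C3-C9 becomes a single bond. In the product the open valence sits on C3.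

A: As drawn, the step is an attack of an aryl radical on an allyl group that makes a five-membered ring.

B: How far apart are C9 and C4 in the transition structure, and how long is C3-C9 there?

A: The saddle point has a C9-C4 distance of 2.31 Å at the saddle and a C3-C9 distance of 1.34 Å in the transition state.

B: And on either side of it?

A: The reactant has C3-C9 at 1.32 Å at the path's start. The product has C3-C9 of length 1.48 Å in the path's last minimum and a C9-C4 distance of 1.52 Å at the path's end.

B: How large is the barrier?

A: For the energies, gas-phase electronic energy is meant, measured from the path's first minimum. Both energies and geometries were obtained with OrbMol v2, a neural network potential. The computation shows a 2.2 kcal/mol barrier. The barrier comes from one starting conformer.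

B: Where does the step finish?

A: The computed step has a reaction energy of -34.5 kcal/mol, between the two end minima. The potential approximates ωB97M-V in def2-TZVPD.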